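Two drawings, and nothing taken on trust: `C/[C:3](N)=[CH:11]/O[C:7](=O)[CH3:1]>>C[C:3](N)([C@H:11]1O[C:7]1=O)[CH3:1]` is the first reaction and `C[C:13]1=[N:4][CH2:12]C[O:9]1>>C[C-:13]=[N+:4]=[CH:12]C[OH:9]` is the second reaction. Which has the higher barrier, the methyl shift that turns an enol acetate into a three-membered lactone or the hydrogen shift that opens an oxazoline ring, and do the two barriers lie as far apart in free energy as they do in electronic energy?

Start with the first reaction and check its reactant atom by atom. `C/[C:3](N)=[CH:11]/O[C:7](=O)[CH3:1]` is an open chain. At one end stands an acetate group: the methyl carbon C1 is bonded to the carbonyl carbon C7, and C7 carries a double-bonded oxygen and a single-bonded ester oxygen. The ester oxygen leads on to C11, a carbon with one hydrogen, and C11 is double-bonded to C3. C3 carries a methyl group and an amino group. The molecule is an ester of an enol and an enamine in one.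

The product is `C[C:3](N)([C@H:11]1O[C:7]1=O)[CH3:1]`. Go through the two sides label by label. C1 was on C7 and is now on C3: C1-C7 breaks and C1-C3 forms, a methyl group handed from the carbonyl carbon to the carbon with the amino group. C7-C11 forms. C7 and C11 were already linked through the ester oxygen, and the new bond closes a ring of three atoms, C11, the oxygen and C7, with the carbonyl oxygen still on C7. C3-C11 drops to a single bond. At the end C3 is a saturated carbon with two methyl groups, the amino group and the lactone ring on it; the carbon-carbon double bond and the acetyl methyl are gone. The four carbons C1, C3, C11 and C7 are the reacting atoms, and at the saddle point they form a ring of four atoms. Every hydrogen stays on the atom that held it at the start.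

The second reaction starts from `C[C:13]1=[N:4][CH2:12]C[O:9]1`, a ring of five atoms: C13, N4, C12, a methylene carbon and O9. C13 carries a methyl group, is double-bonded to N4 and single-bonded to O9. N4 is single-bonded to C12, itself a methylene carbon, and H12 is one of its two hydrogens. The ring is a methyl-substituted oxazoline. The product is `C[C-:13]=[N+:4]=[CH:12]C[OH:9]`. H12 moves from carbon to oxygen: C12-H12 breaks and O9-H12 forms. C13-O9 breaks, and with it the ring opens. N4-C12 rises to a double bond. What is left is an open chain: C13, drawn with a negative formal charge and still bearing its methyl group, is double-bonded to N4, drawn with a positive formal charge, which is double-bonded to C12. C12 keeps one hydrogen and leads through the methylene carbon to O9, now the oxygen of a hydroxyl group. The hydroxyl group, the two formal charges and the pair of double bonds at N4 are new; the ring is gone.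

Where the two are alike can be read off the drawings. Both reactants are small molecules of carbon, hydrogen, nitrogen and oxygen, each with one nitrogen and with a methyl group on a carbon bonded to oxygen. In each, a group travels from one atom to another within the molecule while a ring changes. Where they part is just as plain. The first reaction closes a ring of three atoms and the second opens a ring of five. The first moves a methyl group from carbon to carbon, the second a hydrogen from carbon to oxygen. The first product is drawn without formal charges, the second with two. The first reaction has two bonds that form and one that breaks; the second has one that forms and two that break. Sorted by what goes in, what comes out and which atoms take part, in the second reaction a hydrogen is among the atoms whose bonds form or break, in the first reaction none is; both start from one molecule and end as one.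

All barriers here stand at ωB97M-V/def2-TZVP on geometries from B3LYP-D3(BJ)/def2-SVP in the gas phase; each barrier is counted from the minimum at the reactant end of the path. Temperature 298.15 K; zero-point and thermal terms from a frequency calculation at B3LYP-D3(BJ)/def2-SVP. From electronic energy to free energy, the first reaction's barrier in kcal/mol reads 92.5 (electronic energy), 90.1 (zero-point energy added), 89.7 (enthalpy), 91.7 (free energy, harmonic, 1 atm), 91.0 (free energy, low modes after Grimme, 1 M). For the second reaction, in kcal/mol: 91.6 in electronic energy, 87.4 with zero-point energy, 87.2 as an enthalpy, 88.0 as a free energy (harmonic, 1 atm), 87.8 as a free energy (low modes after Grimme, 1 M). A move of the standard state from 1 atm to 1 M changes neither free-energy barrier: one species goes in and one saddle point comes out in each reaction. Apart from the standard state, the last step moves the first reaction's barrier by -0.7 and the second's by -0.2 kcal/mol: the low modes' treatment after Grimme.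

Now the methyl shift beside the hydrogen shift: adding zero-point energy moves the second reaction's barrier by -4.2 and the first reaction's by -2.4 kcal/mol: the second reaction's step is the lower by 1.8 kcal/mol. The drawings give nine bonds to hydrogen in the enol acetate and seven in the oxazoline, and above 2,500 cm-1 the first reaction has nine modes in the reactant and nine at the saddle point, the second seven and six; in both the first count equals the number of bonds to hydrogen atoms. C12-H12 breaks and O9-H12 forms on the way to the open chain; the modes above 2,500 cm-1 move the first reaction's barrier by -0.2 and the second's by -4.3 kcal/mol: the second reaction's part is the lower by 4.1 kcal/mol; all other modes together move the first's by -2.2 and the second's by +0.1 kcal/mol. For the pair at hand, as in 79 of 100 pairs of this kind, the reaction with a hydrogen among the atoms whose bonds form or break has the lower zero-point step. The modes above 2,500 cm-1 are the stretches of the bonds to hydrogen; in the second reaction the hydrogen whose bond breaks has no such stretch at the saddle point, and that stretch's zero-point energy comes off the barrier. The methyl shift through a ring of four atoms has many relatives in the calculations, and the first reaction's zero-point step, -2.4 kcal/mol, lies between the first and the last tenth of the 2,894 reactions from one molecule with no hydrogen among the atoms whose bonds form or break, whose changing bonds close a ring of four: median -1.9, first and last tenth -3.3 and -0.8 kcal/mol. Relatives of the carbon-to-oxygen hydrogen shift have been counted too: among the 345 reactions from one molecule, where a hydrogen goes from carbon to oxygen, the zero-point step has a median of -4.1 and its first and last tenth at -5.2 and -2.9 kcal/mol: the second reaction's, -4.2 kcal/mol, lies between these two tenths. Back to the lactone closure and the oxazoline opening side by side: the two barriers, within 1.0 kcal/mol of each other in electronic energy, lie 3.2 kcal/mol apart in free energy (low modes after Grimme, 1 M), the first reaction's the higher.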